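In `C1NCCN(CC1)c1c[n:7]cc(n1)-c1cc2cn[nH]c2cc1.c1(ccc(cc1)F)[CH2:5][Br:3]>>c1cc2c(cc1-c1nc(N3CCNCCC3)c[n+:7]([CH2:5]c3ccc(cc3)F)c1)cn[nH]2.[Br-:3]`, the reacting nitrogen N7 stands in a six-membered ring that holds a second nitrogen, and a hydrogen-bearing ring carbon lies on each side of N7. The next ring carbons carry the substituents: one bears a fused bicyclic group, the other the nitrogen of a saturated seven-membered ring. Of the nitrogens in the substrate, only N7 changes its bonds in the step as drawn. On the other partner, C5 is a methylene carbon that bears Br3 and a benzene ring, and this ring carries fluorine para to C5. The change drawn is a substitution of halide by the ring nitrogen of a pyridine-type ring. The N7-C5 bond forms and the C5-Br3 bond breaks. In the products, N7 carries a formal positive charge and Br3 is bromide.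

What are the distances among N7, C5 and Br3 in the transition structure, and what angle do these atoms make? The fluorobenzyl bromide has C5-Br3 at 1.96 Å at the path's start. The optimised saddle point has 1.94 Å for N7-C5 and 2.57 Å for C5-Br3 at the saddle, with N7-C5-Br3 at 165° at the saddle point. The product has an N7-C5 length of 1.50 Å at the path's product end. What bond orders belong to these two distances? Bond orders (Wiberg) and charges are from GFN2-xTB. The saddle point carries an N7-C5 bond order of 0.37 in the transition structure beside a C5-Br3 bond order of 0.43. Which partner supplies electrons to the new bond? In the calculation, the substrate has given up charge at the saddle point, and the fluorobenzyl bromide has taken up charge at the transition state. How high, then, is this step? OrbMol v2 (a neural network potential) provided coordinates and energies. Gas-phase electronic energy is meant, counted from the separated molecules, if nothing else is said. The calculation gives the step a barrier of 21.9 kcal/mol. The path began from a single initial conformer. The potential approximates ωB97M-V/def2-TZVPD.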